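Bonds to track in `O=[C:8]1[C@H:1]2[CH:4]=[C:3](F)[C@@H:7]([O:5]1)[C:11](c1cccs1)=[CH:10]2>>O=[C:8]=[O:5].F[c:3]1[cH:4][cH:1][cH:10][c:11](-c2cccs2)[cH:7]1` are C1-C8 and C7-O5. The step drawn here, read from left to right, is a retro-Diels-Alder loss of carbon dioxide from the bicyclic adduct of a 2-pyrone and an alkyne. Both of those bonds break. Left side, one molecule: `O=[C:8]1[O:5][C@@H:7]2[C:3](F)=[CH:4][C@H:1]1[CH:10]=[C:11]2c1cccs1`, a bicycle with C1 and C7 as its bridgeheads, each carrying one hydrogen. Three bridges of two atoms each run between them. The lactone bridge is C8, with its carbonyl oxygen, plus O5; C8 is bound to C1, and O5 is bound to C7. The second bridge is C4 and C3, joined by a drawn double bond, with C4 on C1 and C3 on C7. The third is C10 and C11, also joined by a drawn double bond, with C10 on C1 and C11 on C7. The adduct therefore holds an all-carbon ring of six members with two double bonds in it. Fluorine sits on C3. C4 and C10 each carry a hydrogen. C11 carries a thiophene ring, attached through the thiophene carbon next to sulfur.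

Right side, two molecules. Every bonded pair of atoms here is already bonded in the adduct, and no new pair appears. C8 and O5 leave as carbon dioxide, `O=[C:8]=[O:5]`, where O5-C8 rises to a double bond. The other product is `F[c:3]1[cH:4][cH:1][cH:10][c:11](-c2cccs2)[cH:7]1`, a benzene ring with fluorine and the thiophene ring meta to each other, and C7 is the ring carbon between them. C1-C4, C1-C10, C3-C7 and C7-C11, drawn single in the adduct, gain double-bond character as bonds of that benzene ring. C4-C3 and C10-C11, drawn double in the adduct, are bonds of the same ring.

By reaction energy is meant the difference between the separate, relaxed molecules of the two sides; both levels are run on one set of geometries, from B3LYP-D3(BJ)/def2-SVP; all energies are electronic energies in the gas phase. From B3LYP-D3(BJ)/def2-SVP to ωB97M-V/def2-TZVP this step's reaction energy goes from -49.6 kcal/mol to -46.5 kcal/mol: a shift of +3.1 kcal/mol. Over 367 counted steps of this class, the same change of level shifts the reaction energy by +3.6 kcal/mol in the median, by +3.0 kcal/mol to +4.4 kcal/mol in eight of ten; this step is among those counted and lies inside that span. On a further step of the class, add 3.6 kcal/mol to its reaction energy at B3LYP-D3(BJ)/def2-SVP to estimate the one at ωB97M-V/def2-TZVP, with a margin of 0.8 kcal/mol (how far that span reaches from its median); that margin is on the change of level alone. On this step: -49.6 kcal/mol plus 3.6 kcal/mol gives -46.0 kcal/mol; at ωB97M-V/def2-TZVP the calculation gives -46.5 kcal/mol, 0.5 kcal/mol away, inside the margin.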